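Bonds to make and break in `C=C(N)/[N:1]=[CH:3]\[C:7](N)=O>>[H]/[C-:3]=[N+:1](/C(=C)N)[C:7](N)=O`: C7-N1 forms and C7-C3 breaks. Sorted by what happens to the bonds, this step stands with steps that start from one molecule, from two public data sets, recomputed at one level, in which likewise a carbon-nitrogen bond forms and a carbon-carbon bond breaks. For the class it counts which bonds change and which of them share an atom, nothing else in the molecule; no member has more than 10 non-hydrogen atoms.

The reactant `C=C(N)/[N:1]=[CH:3]\[C:7](N)=O` is an open-chain imine with eight non-hydrogen atoms and no formal charge. Its double bond joins N1 and C3. N1 has two neighbours as drawn: C3 and the central carbon of an aminovinyl group, a carbon that also holds an amino group and a methylene end. C3 has three neighbours: N1, one hydrogen and C7. C7 is the carbon of a carboxamide group, with a double bond to oxygen, a single bond to an amino nitrogen and its third bond to C3. The reacting atoms form a chain of three, with C3 in the middle, N1 at one end and C7 at the other. C7 is bonded to C3 in the reactant and to N1 in the product, and the same carboxamide group stands on it in both. The product `[H]/[C-:3]=[N+:1](/C(=C)N)[C:7](N)=O` has the new C7-N1 bond. N1 now has three neighbours, namely C3, C7 and the aminovinyl carbon, and it bears a formal plus charge. C3 now has two neighbours, N1 and its hydrogen, and it bears a formal minus charge.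

Measured from the minimum at the reactant end of the path, the two barriers share one level, B3LYP-D3(BJ)/def2-SVP, which also gave geometries and harmonic frequencies; the gas counts as ideal, 1 atm, 298.15 K; in this class one molecule passes through the saddle point. A Gibbs free energy of activation adds to the electronic barrier the changes in zero-point energy, thermal enthalpy and, times minus the temperature, entropy. A correction of -2.7 kcal/mol leads from this step's barrier of 92.6 kcal/mol in electronic energy to 89.9 kcal/mol in free energy. Four in five of 250 counted steps of the class show a correction from -3.3 kcal/mol to -1.3 kcal/mol, median -2.0 kcal/mol; this step's correction lies inside that range. To estimate a further step of this class, take 2.0 kcal/mol off its electronic barrier and expect to be within 1.3 kcal/mol, as for at least four in five counted steps. What the median correction gives here, 90.6 kcal/mol, misses the computed 89.9 kcal/mol by 0.7 kcal/mol: inside the margin.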